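Let us put on the board what the forecaster could see, and what not. It could see the reactant `C[C:6]1=[CH:2][C:5](N)(N)[C:8]1(C)N` and the product `C/[C:6]([CH:2]=[C:5](N)N)=[C:8](/C)N`, the list of bonds that change, the level and the medium. It saw no energy, no length and no bond order from the calculation.

We read the drawing ourselves. The reactant is a ring of four carbons, C6, C2, C5 and C8. C6 bears a methyl group and is drawn with a double bond to C2, which bears one hydrogen. C5 carries two amino groups. C8 carries one amino group and one methyl group. Between reactant and product C5-C8 breaks, and the product is an open chain. In the same comparison C5-C2 rises to a double bond, C6-C2 drops to a single bond, and C8-C6 rises to a double bond. The four reacting atoms are the four ring atoms, so the transition state has them in a ring of four.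

Now the reasoning from the structures alone. The forecaster reasoned that this is a thermal electrocyclic opening of a cyclobutene. It reasoned that the amino groups should feed their lone pairs into the developing pi system as the ring bond stretches. Three such groups, in the forecaster's view, should bring the barrier well below that of the unsubstituted ring. The forecaster thought that the product would gain from the opened ring and from the conjugation of its diene. It expected an exothermic step for these reasons, and it expected this to keep the breaking bond rather short at the transition state. The forecaster judged that the diene would be substantially formed there, and it concluded that the transition state would be central.

We turn to the calculation, geometry before energy. At the saddle point it gives C5-C8 measuring 2.18 Å at the transition state. For the electronic side we need a definition: by bond order is meant the Wiberg bond order in the IAO basis, by charge the IAO charge, at B3LYP-D3(BJ)/def2-SVP on the data set's geometries. The calculation gives C5-C8 with a bond order of 0.40 at the transition state, and on the share of its change, C5-C8 has made 56% of its change in bond order. Around the ring we find C5-C2 with a bond order of 1.21, C6-C2 with a bond order of 1.56 and C8-C6 with a bond order of 1.22. On the two carbons of the breaking bond the calculation puts a charge of 0.19 e on C5 and a charge of 0.08 e on C8.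

Now we need energies, and with them a convention: the level is B3LYP-D3/TZVP in the gas phase and the energies are given in electronic energy, unless something else is named; a barrier is counted from the reactant as the data set optimised it on its own. The RGD1 data set reports no path followed from this saddle point at a DFT level; it assigned the saddle point to this reaction with a trained classifier; the energies, at B3LYP-D3/TZVP, are the set's own, and the bond orders and charges are ours, at B3LYP-D3(BJ)/def2-SVP on the set's geometries. The data set lists this step in the opposite direction: the side told here as the reactant is the one that it lists as the product, and the barrier told here is counted from the data set's own energies of the saddle point and of that side.

How high is the climb? The calculation gives an 18.7 kcal/mol barrier in electronic energy at B3LYP-D3/TZVP in the gas phase (above the reactant as the data set optimised it on its own). For the balance between the two sides it gives a -22.3 kcal/mol reaction energy in electronic energy at B3LYP-D3/TZVP in the gas phase (between the molecules of the two sides, each as the data set optimised it on its own). For the ring closure, the back reaction, it gives a 41.0 kcal/mol reverse barrier in electronic energy at B3LYP-D3/TZVP in the gas phase (above the product as the data set optimised it on its own).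

That leaves the three items, one by one. On the barrier: the blind forecast of 17.0 kcal/mol for the barrier in electronic energy at B3LYP-D3/TZVP in the gas phase (above the reactant as the data set optimised it on its own) came out 1.7 kcal/mol too low, which counts as a hit. On the length of the breaking bond: the blind forecast of 2.08 Å for C5-C8 at the transition state came out 0.10 Å too short, which counts as a hit. On the position of the transition state: the blind forecast that the transition state would be central holds: this is a central transition state.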